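Notes on one step, read from the reactant end. As drawn: `CCC(=O)c1cnc[c:9]([N:5]=[N+:3]=[N-:2])[n:8]1>>CCC(=O)c1cnc[c:9]2[n:5][n:3][n:2][n:8]12`.

Left side first. The six-membered ring holds four carbons and two nitrogens. One of those nitrogens is N8; the other has no label and is drawn alike on both sides. C9 is the ring carbon next to N8, and it carries the azide group: N5 on C9, then N3, then N2 at the free end. N3 is drawn with a plus sign, N2 with a minus sign. On the other side of N8 stands the ring carbon with the propanoyl group, also drawn alike on both sides. So N8 has two neighbours on the left, and N2 has one.

Now the right side. N2 has N8 as a neighbour, which gives N8 three neighbours and N2 two. N5 is still bonded to C9 and to N3, and N3 is still bonded to N2. The product is drawn with neither sign. It has a five-membered ring of one carbon and four nitrogens, fused to the six-membered ring. C9 and N8 belong to both rings. One bond forms, N8-N2, and none is drawn as breaking.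

The step drawn here, read from left to right, is an azide-tetrazole ring closure.

Now the path, with N8-N2 as the bond to watch from here on. What follows is electronic energy at B3LYP-D3(BJ)/def2-SVP in the gas phase, with each barrier counted from the minimum at the reactant end of the path, wherever nothing else is named. By bond order is meant the Wiberg bond order in the IAO basis. Along the path the bonds change in one stage.

The atoms to look at on the climb are N8 and N2. 26% into the stretch of the path in which the bonds change, the electronic energy at B3LYP-D3(BJ)/def2-SVP in the gas phase stands at 19.6 kcal/mol above the minimum at the reactant end of the path; N8-N2 is 2.19 Å long (bond order 0.24).

Where does the transition state lie? The transition state is reached at 53% of the stretch of the path in which the bonds change. How long is N8-N2 there, and what is its bond order? 53% into the stretch of the path in which the bonds change, the electronic energy at B3LYP-D3(BJ)/def2-SVP in the gas phase stands at 22.1 kcal/mol above the minimum at the reactant end of the path; N8-N2 is 1.92 Å long (bond order 0.51). And how high is the barrier itself? The calculation gives a barrier of 22.1 kcal/mol at B3LYP-D3(BJ)/def2-SVP in the gas phase, in electronic energy, above the minimum at the reactant end of the path. Beside it stands a barrier of 21.4 kcal/mol at ωB97M-V/def2-TZVP//B3LYP-D3(BJ)/def2-SVP in the gas phase, in electronic energy, above the minimum at the reactant end of the path.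

How far has the bond change come at the transition state? Judged by how far the bond change has come at the transition state, 40% (under 40% early, over 60% late), the transition state is central; the per cent of the stretch says where it lies on the way, which is another measure. At which point of the stretch is N8-N2 half changed? N8-N2 is half changed at 61% of the stretch of the path in which the bonds change.

Then stay with N8-N2, the new bond. 74% into the stretch of the path in which the bonds change, the electronic energy at B3LYP-D3(BJ)/def2-SVP in the gas phase stands at 19.2 kcal/mol above the minimum at the reactant end of the path; N8-N2 is 1.69 Å long (bond order 0.80). The path goes on beyond the point at 74% of that stretch: the energy there is still 13.8 kcal/mol above the minimum at the product end of the path. The step has a reaction energy of 5.4 kcal/mol at B3LYP-D3(BJ)/def2-SVP in the gas phase, in electronic energy, between the minima at the two ends of the path.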